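Start with the drawing, before any energy is in question. In `O=C(c1ccc([C:2]#[N+:5][S-:1])cc1)C(F)(F)F` the atoms that react are joined in the order C2, N5, S1. S1 is a terminal atom and bears no substituent. C2 bears a benzene ring, and para to it on that ring stands a trifluoroacetyl group. The other molecule, `CO[CH:8]=[CH2:6]`, has its double bond between C8 and C6. C8 bears the methoxy group and one hydrogen, while C6 is a methylene end.

What has to be known first is what can join to what. Each end of the three-atom unit must bond to one end of the double bond, and two orientations are possible. On the substituted carbon at carbon path, `O=C(c1ccc([C:2]#[N+:5][S-:1])cc1)C(F)(F)F.CO[CH:8]=[CH2:6]>>CO[C@H:8]1[C:2](c2ccc(C(=O)C(F)(F)F)cc2)=[N:5][S:1][CH2:6]1`, C2-C8 forms and S1-C6 forms. On the substituted carbon at sulfur path, `O=C(c1ccc([C:2]#[N+:5][S-:1])cc1)C(F)(F)F.CO[CH:8]=[CH2:6]>>CO[C@@H:8]1[S:1][N:5]=[C:2](c2ccc(C(=O)C(F)(F)F)cc2)[CH2:6]1`, C2-C6 forms and S1-C8 forms. C8-C6 drops to a single bond and C2-N5 drops from a triple to a double bond on both paths. Both products are five-membered rings. In `CO[C@@H]1CSN=C1c1ccc(C(=O)C(F)(F)F)cc1` the methoxy-bearing carbon is bonded to the carbon that carries the aryl ring; in `CO[C@H]1CC(c2ccc(C(=O)C(F)(F)F)cc2)=NS1` it is bonded to sulfur.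

The drawing gives no height for either barrier. What could be reasoned from it alone? The forecaster reasoned that the empty orbital of the dipole would take electrons from the filled orbital of the alkene. It reasoned that the empty orbital would have its largest lobe on C2. The forecaster expected the filled orbital to be largest on C6, with the oxygen lone pair pushing density to that end. The forecaster mistakenly reasoned that the trifluoroacetyl group should concentrate the empty orbital further on C2; such a conjugated acceptor instead spreads that orbital onto the benzene ring and the carbonyl. Large lobe should meet large lobe, with C2 bonding to C6 and S1 bonding to C8. The forecaster expected that the substituted carbon at sulfur path would have the lower barrier. The forecaster guessed a size for the gap between the two barriers.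

What follows is electronic energy at ωB97M-V/def2-TZVP on geometries from B3LYP-D3(BJ)/def2-SVP in the gas phase wherever nothing else is named, with each barrier counted from the separated molecules. The blind forecast that the substituted carbon at sulfur path would have the lower barrier holds: the barrier in electronic energy above the separated molecules at ωB97M-V/def2-TZVP//B3LYP-D3(BJ)/def2-SVP in the gas phase on the substituted carbon at carbon path, 12.1 kcal/mol, is higher than that on the substituted carbon at sulfur path, 8.1 kcal/mol. As for the size of the gap, the blind forecast of 3.5 kcal/mol for the gap by which the substituted carbon at sulfur path would lie below the other, both barriers taken in electronic energy above the separated molecules at ωB97M-V/def2-TZVP//B3LYP-D3(BJ)/def2-SVP in the gas phase, came out 0.5 kcal/mol too small, which counts as a hit.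

Two heights leave open what the saddle points look like. How far apart are the reacting atoms at each? The optimised saddle point of the one orientation shows lengths of 2.20 Å for C2-C8 and 2.67 Å for S1-C6 at the transition state of the substituted carbon at carbon path. Its rival shows lengths of 2.25 Å for C2-C6 and 3.04 Å for S1-C8 at the transition state of the substituted carbon at sulfur path.

With the geometries and both barriers in hand, what is the standing of the two orientations? The substituted carbon at sulfur path is favoured over the substituted carbon at carbon path, of the paths computed, and the barrier in electronic energy above the separated molecules at ωB97M-V/def2-TZVP//B3LYP-D3(BJ)/def2-SVP in the gas phase of the substituted carbon at carbon path lies 4.0 kcal/mol above that of the substituted carbon at sulfur path.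

Distances between atoms are one thing; how much of each new bond exists at the saddle point is another, and that question needs a scale. By bond order is meant the Wiberg bond order in the IAO basis, at B3LYP-D3(BJ)/def2-SVP. How far have the forming bonds come on that scale? The mean share of their change in bond order that the two forming bonds have made at the transition state of the substituted carbon at carbon path, 32%, is larger than that at the transition state of the substituted carbon at sulfur path, 22%. And how evenly do the two forming bonds share that change on each path? The synchronicity at the transition state of the substituted carbon at carbon path, 0.95, is larger than that at the transition state of the substituted carbon at sulfur path, 0.74. Where does this place the saddle points along their paths? The transition state is early in both paths.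

A careful reader will also ask about the far end of each path. Do the two products differ in energy as well? The reaction energy in electronic energy between the separate, relaxed molecules of the two sides at ωB97M-V/def2-TZVP//B3LYP-D3(BJ)/def2-SVP in the gas phase on the substituted carbon at carbon path, -49.6 kcal/mol, is higher than that on the substituted carbon at sulfur path, -52.5 kcal/mol.

One check on the method remains. How do the barriers look at the level that supplied the geometries? The barrier in electronic energy above the separated molecules at B3LYP-D3(BJ)/def2-SVP in the gas phase on the substituted carbon at sulfur path, 2.9 kcal/mol, is lower than that on the substituted carbon at carbon path, 7.2 kcal/mol.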